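Which bonds change when this nitrile imine meets formaldehyde, and what stands on each side of the step?

The groups at the reacting atoms can be read straight from the drawing: `COc1ccc([C:2]#[N+:4][N-:7]C)cc1.[CH2:5]=[O:3]>>COc1ccc([C:2]2=[N:4][N:7](C)[CH2:5][O:3]2)cc1`. The step drawn here, read from left to right, is a 1,3-dipolar cycloaddition of a nitrile imine to a carbonyl group.

Start with the left side. The nitrile imine is `C[N-:7][N+:4]#[C:2]c1ccc(OC)cc1`, and its reacting chain runs from C2 through N4 to N7. C2 carries a para-methoxyphenyl ring and is drawn with a triple bond to N4. N4 bears the formal positive charge. N7 bears the formal negative charge and carries a methyl group. Its partner is formaldehyde, `[CH2:5]=[O:3]`, in which C5 carries two hydrogens and is double-bonded to O3.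

The right side holds one neutral molecule, `COc1ccc([C:2]2=[N:4][N:7](C)[CH2:5][O:3]2)cc1`, built around a ring of five atoms. Two bonds are new on this side: C2-O3 and N7-C5. The ring closes through these two bonds, with C5 now a methylene group between N7 and O3. O3-C5 drops to a single bond. C2-N4 is drawn as a double bond in the product, in place of the triple bond of the nitrile imine. Neither formal charge remains in the drawing of the product.

All energies are electronic energies in the gas phase; both levels are run on one set of geometries, from B3LYP-D3(BJ)/def2-SVP; by reaction energy is meant the difference between the separate, relaxed molecules of the two sides. From B3LYP/def2-SVP to B3LYP-D3(BJ)/def2-SVP this step's reaction energy goes from -54.6 kcal/mol to -59.0 kcal/mol: a shift of -4.4 kcal/mol. Over 67 counted steps of this class, the shift has its median at -6.0 kcal/mol; -8.0 kcal/mol to -4.3 kcal/mol holds eight of ten; this step, one of those counted, lies inside that span. With a further step of this class in hand, the estimate of the reaction energy at B3LYP-D3(BJ)/def2-SVP is the value at B3LYP/def2-SVP less 6.0 kcal/mol, usually to within 2.0 kcal/mol (how far that span reaches from its median); such a margin covers the move from one level to the other and says nothing of the error left at the second. For this step the rule yields -54.6 kcal/mol less 6.0 kcal/mol, that is -60.6 kcal/mol; at B3LYP-D3(BJ)/def2-SVP the calculation gives -59.0 kcal/mol, a gap of 1.6 kcal/mol, inside the margin.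

How often such an estimate holds was counted on some computed cases of the class; for further cases it may hold less often.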